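`O=C(C(F)(F)F)[C:1]#[N+:8][S-:4].C[C:2](c1c(F)c(F)c(F)c(F)c1F)=[O:9]`

The bonds to make are C1-O9 and S4-C2, in the reaction `O=C(C(F)(F)F)[C:1]#[N+:8][S-:4].C[C:2](c1c(F)c(F)c(F)c(F)c1F)=[O:9]>>C[C@@:2]1(c2c(F)c(F)c(F)c(F)c2F)[S:4][N:8]=[C:1](C(=O)C(F)(F)F)[O:9]1`. The step drawn here, read from left to right, is a 1,3-dipolar cycloaddition of a nitrile sulfide to a carbonyl group. Partner A is `O=C([C:1]#[N+:8][S-:4])C(F)(F)F`, which bears C1, S4 and N8, and partner B is `C[C:2](=[O:9])c1c(F)c(F)c(F)c(F)c1F`, which bears C2 and O9. C1 and S4 are the two ends of the chain in partner A, and they close onto the two atoms of the carbonyl group of partner B. No bond breaks outright as drawn: C1-N8 drops to a double bond and O9-C2 drops to a single bond. N8 sits between C1 and S4, with the formal positive charge on N8 and the formal negative charge on S4. C1 also carries a carbonyl group that bears a trifluoromethyl group. C2 also carries a methyl group and a pentafluorophenyl ring. The product is a ring of five atoms.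

For anyone planning this reaction, the open questions are plain. How close do the reacting atoms come at the transition state? How much of each new bond is there by then? What does it cost to bend each partner into shape? How high is the climb, and where does the step end?

As for the shape of the path, the path runs in one stage. The optimised structure has 1.86 Å for C1-O9 and 2.79 Å for S4-C2 at the transition state. The finished ring, at the other end, has C1-O9 at 1.36 Å at the product end of the path and S4-C2 at 1.91 Å. Lengths alone leave open how much bonding is present. Charges are IAO charges and bond orders are Wiberg bond orders in the IAO basis, at B3LYP-D3(BJ)/def2-SVP. On the forming bonds, the optimised structure carries a bond order of 0.38 for C1-O9 at the transition state and a bond order of 0.24 for S4-C2. On the old multiple bonds, there are a bond order of 2.08 for C1-N8 and a bond order of 1.50 for O9-C2. Set against the finished ring, C1-O9 has covered 36% of the way to its product bond order, and S4-C2 has covered 27% of the way to its product bond order. The two forming bonds have made 31% of their change in bond order on average, and this is an early transition state.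

For the energies, unless the sentence names something else, read every energy as electronic energy at ωB97M-V/def2-TZVP on geometries from B3LYP-D3(BJ)/def2-SVP in the gas phase and every barrier as measured from the complex of the two partners. How high is the climb? The calculation puts the step at a barrier of 15.5 kcal/mol in electronic energy above the complex of the two partners at ωB97M-V/def2-TZVP//B3LYP-D3(BJ)/def2-SVP in the gas phase.

Now the cost of getting each partner into shape. The electronic distortion energy of partner B at B3LYP-D3(BJ)/def2-SVP in the gas phase, 4.5 kcal/mol, is smaller than that of partner A, 18.2 kcal/mol. The 18.2 kcal/mol of electronic energy to distort partner A, the 4.5 kcal/mol of electronic energy to distort partner B and the electronic interaction energy of -20.2 kcal/mol between them add up to the barrier of 2.5 kcal/mol in electronic energy above the separated molecules at B3LYP-D3(BJ)/def2-SVP in the gas phase.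

Which pairing of filled and empty orbitals lies closer in energy? The gap from the HOMO of partner B to the LUMO of partner A at B3LYP-D3(BJ)/def2-SVP, 3.8 eV, is smaller than the gap from the HOMO of partner A to the LUMO of partner B at B3LYP-D3(BJ)/def2-SVP, 5.0 eV.

Where does the step end? It closes the ring with a -29.7 kcal/mol reaction energy in electronic energy between the minima at the two ends of the path at ωB97M-V/def2-TZVP//B3LYP-D3(BJ)/def2-SVP in the gas phase.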